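Two carbonyl groups sit on neighbouring ring atoms, a methyl group on the next ring atom and a methoxycarbonyloxy group on the one beyond it, in this reaction as drawn: `COC(=O)O[C:7]1=[C:1](C)[C:10](=[O:4])[C:6](=[O:8])[O:9]1>>COC(=O)O[C:7]([C:1](C)=[C:10]=[O:4])=[O:9].[C-:6]#[O+:8]`. The step drawn here, read from left to right, is a loss of carbon monoxide from a furan-2,3-dione to an alpha-oxoketene.

What is the reactant? It is a five-membered ring of four carbons and one oxygen, and no ring atom bears a hydrogen.

How are its atoms linked? C7 is double-bonded to C1, and it also bears the ring oxygen O9 and, outside the ring, the methoxycarbonyloxy group. C1 bears the methyl group and is joined to C10. C10 is a carbonyl carbon with O4, joined on to C6, the carbonyl carbon with O8. O9 closes the ring between C6 and C7.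

Which bonds break? There are two, O9-C6 and C6-C10, and they are the two ring bonds at C6. The ring is gone once both are broken, and C6 departs with O8 as the second product.

What is new in that small product? C6-O8 rises to a triple bond, drawn with a formal negative charge on C6 and a formal positive charge on O8.

What is new in the large product? It is an open chain. O9-C7 rises to a double bond, C1-C7 drops to a single bond and C10-C1 rises to a double bond, which gives the ketene unit, with double bonds running from C1 through C10 to O4. C7 is now a carbonyl carbon bearing O9, C1 and the methoxycarbonyloxy group, and C1 still bears its methyl group.

Electronic energies in the gas phase, barriers from the reactant at its lowest located minimum; both levels on geometries from B3LYP-D3(BJ)/def2-SVP. The barrier of this step: 21.6 kcal/mol at B3LYP-D3(BJ)/def2-SVP; 21.3 kcal/mol at ωB97M-V/def2-TZVP; the move, -0.3 kcal/mol. The 219 steps of its class computed alike show -0.5 kcal/mol in the median for that change, eight of ten between -2.4 kcal/mol and +0.3 kcal/mol: this step lies inside that span. The class's median move, -0.5 kcal/mol, is small: what counts on a next step of this class computed alike is the allowance: the barrier at B3LYP-D3(BJ)/def2-SVP with the median added came within 1.9 kcal/mol of the barrier at ωB97M-V/def2-TZVP in eight of ten or more of these steps. For this step the sum is 21.1 kcal/mol and the barrier at ωB97M-V/def2-TZVP 21.3 kcal/mol: 0.2 kcal/mol apart, within the allowance.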